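Look at the groups around the ring in this reaction, as drawn: `O=[S@:2]1[CH2:1][C:4](c2cccc(C(F)(F)F)c2)=[CH:3][CH2:6][O:5]1>>O=[S:2]=[O:5].FC(F)(F)c1cccc([C:4](=[CH2:1])[CH:3]=[CH2:6])c1`. As drawn, from left to right, this step is a retro-hetero-Diels-Alder loss of sulfur dioxide from a sultine to a diene. What do you have on the left? You have a six-membered ring of four carbons, one oxygen and one sulfur, and you can walk round it as S2, C1, C4, C3, C6, O5 and back to S2. S2 carries an exocyclic oxygen through a sulfur-oxygen double bond, and it is drawn as a stereocentre. Its two ring neighbours are the methylene carbon C1 and the ring oxygen O5. What sits on the carbons? C1 and C6 are both methylene groups, and C6 is the one joined to O5. C3 bears a single hydrogen. C4 bears the aryl group, a phenyl ring with a trifluoromethyl group meta to the point of attachment. C3 and C4 share the one carbon-carbon double bond of the ring.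

Which bonds change? Two bonds break, C1-S2 and C6-O5, and the ring opens into two molecules. O5-S2 rises to a double bond. Sulfur dioxide, `O=[S:2]=[O:5]`, leaves with S2 bonded to two oxygens and to no carbon. On the carbon side, C1-C4 rises to a double bond, C3-C6 rises to a double bond, and C4-C3 drops to a single bond. You now have the diene `[CH2:6]=[CH:3][C:4](=[CH2:1])c1cccc(C(F)(F)F)c1`, with methylene ends at C1 and C6 and the aryl group on the inner carbon C4.

Electronic energies in the gas phase, barriers from the reactant at its lowest located minimum; both levels on geometries from B3LYP-D3(BJ)/def2-SVP. This step's barrier reads 20.3 kcal/mol at B3LYP/def2-SVP and 18.9 kcal/mol at B3LYP-D3(BJ)/def2-SVP, a move by -1.4 kcal/mol. For that change the class's median is -0.5 kcal/mol over 82 steps computed alike; eight of ten lie between -2.0 kcal/mol and +0.2 kcal/mol; this step lies inside that span. The class's median move, -0.5 kcal/mol, is small: what counts on a next step of this class computed alike is the allowance: the barrier at B3LYP/def2-SVP with the median added came within 1.5 kcal/mol of the barrier at B3LYP-D3(BJ)/def2-SVP in eight of ten or more of these steps. On this step itself 20.3 kcal/mol with the median added gives 19.8 kcal/mol, 0.9 kcal/mol from the 18.9 kcal/mol at B3LYP-D3(BJ)/def2-SVP: within that allowance; with nothing added the two barriers lie 1.4 kcal/mol apart; this step is itself among the 82 steps counted.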